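In `O=[S:1]1(=O)[CH2:5][CH:9]=[C:2](c2ccc(Br)cc2)[CH2:3]1>>O=[S:1]=O.Brc1ccc([C:2]([CH:9]=[CH2:5])=[CH2:3])cc1`, the bonds to be broken are C5-S1 and C3-S1, and the bonds that change order are C5-C9, C2-C3 and C9-C2. As drawn, from left to right, this step is a cheletropic loss of sulfur dioxide from a 3-sulfolene to a diene. The reactant, `O=[S:1]1(=O)[CH2:5][CH:9]=[C:2](c2ccc(Br)cc2)[CH2:3]1`, is a five-membered ring made of S1, C5, C9, C2 and C3. S1 is the sulfur, and besides its two ring carbons it carries two oxygens, each drawn with a double bond. C5 and C3 are methylene carbons, each joined to S1. The other neighbour of C5 is C9, a carbon with one hydrogen. The other neighbour of C3 is C2, which carries no hydrogen and bears a para-bromophenyl group. The ring double bond is drawn between C9 and C2, and the aryl group stands on the C2 end of it. As drawn, the two sulfur-carbon bonds differ: C5-S1 has the hydrogen-bearing C9 as its next carbon, and C3-S1 has the aryl-bearing C2. No new bond joins atoms that were apart. C5-S1 and C3-S1 break, and S1 departs with its two oxygens as sulfur dioxide, `O=S=O`. C5-C9 rises to a double bond, C2-C3 rises to a double bond, and C9-C2 drops to a single bond. The organic product, `[CH2:5]=[CH:9][C:2](=[CH2:3])c1ccc(Br)cc1`, is an open chain of four carbons with methylene ends at C5 and C3, and the para-bromophenyl group stays on C2. The benzene ring and its bromine stay as drawn. Gas phase, electronic energies, barriers from the reactant at its lowest located minimum; the geometries come from B3LYP-D3(BJ)/def2-SVP. The barrier of this step: 20.0 kcal/mol at B3LYP-D3(BJ)/def2-SVP; 25.0 kcal/mol at B3LYP-D3(BJ)/def2-TZVP; the move, +5.0 kcal/mol. For that change the class's median is +5.2 kcal/mol over 477 steps computed alike; eight of ten lie between +3.7 kcal/mol and +6.3 kcal/mol; this step lies inside that span. For a next step of this class computed alike: add the class's median to the barrier at B3LYP-D3(BJ)/def2-SVP and allow for 1.5 kcal/mol: so near the sum came to the barrier at B3LYP-D3(BJ)/def2-TZVP in eight of ten or more of these steps. Held against this step: the sum, 25.2 kcal/mol, lies 0.2 kcal/mol from the barrier at B3LYP-D3(BJ)/def2-TZVP, 25.0 kcal/mol: inside the allowance. This step's barrier is better taken from ωB97M-V/def2-TZVP, which on the same geometries gives 33.7 kcal/mol.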